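`C[N:2](C)Cc1ccc(F)cc1.C#C[CH2:3][Br:1]`

Let us start with what is drawn on the board. N2 is a tertiary amine nitrogen carrying two methyl groups and a benzyl group, and the ring of that benzyl group bears a fluorine para to the benzylic carbon. C3 is a methylene carbon, with Br1 on one side and a carbon-carbon triple bond on the other. Here is the whole step: `C[N:2](C)Cc1ccc(F)cc1.C#C[CH2:3][Br:1]>>C#C[CH2:3][N+:2](C)(C)Cc1ccc(F)cc1.[Br-:1]`. Comparing the two sides, N2-C3 forms and C3-Br1 breaks, N2 ends up with a formal positive charge and Br1 leaves as bromide. The step drawn here, read from left to right, is a Menshutkin reaction (an amine with an alkyl halide).

What would one expect from these structures alone? The forecaster reasoned that the two bond changes should pass through a single transition state with no intermediate. It reasoned that the triple bond next to C3 should delocalize the positive charge building there and lower the barrier. The forecaster thought that bromide should loosen readily as a good leaving group. The forecaster argued that a neutral nucleophile giving ions should place the transition state central. The forecaster expected the carbon-bromine bond to change before the nitrogen-carbon bond.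

Before we write any energy on the board, we fix our terms: barriers are counted from the complex of the two partners; the geometries were optimised in that medium too; unless something else is named they are given in electronic energy, in a conductor-like polarizable continuum model of acetonitrile, at B3LYP-D3(BJ)/ma-def2-SVP (with p functions on hydrogen). Bond orders are Wiberg bond orders in the IAO basis. We keep our eyes on N2, C3 and Br1 as we walk along the path from the reactant end. At 26% of the stretch of the path in which the bonds change the electronic energy at B3LYP-D3(BJ)/ma-def2-SVP (with p functions on hydrogen) in a conductor-like polarizable continuum model of acetonitrile is 4.9 kcal/mol above the complex of the two partners, with N2-C3 at 2.44 Å (bond order 0.17), C3-Br1 at 2.33 Å (0.62).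

Where does the transition state lie? The transition state lies at 35% of the stretch of the path in which the bonds change. The blind forecast that the transition state would be central does not hold: judged by how far the bond changes have come, the transition state is early.

How high does the saddle point stand? The calculation gives a 5.4 kcal/mol barrier in electronic energy above the complex of the two partners at B3LYP-D3(BJ)/ma-def2-SVP (with p functions on hydrogen) in a conductor-like polarizable continuum model of acetonitrile. Alongside it we write a 12.1 kcal/mol barrier in electronic energy above the complex of the two partners at ωB97M-V/def2-TZVP//B3LYP-D3(BJ)/ma-def2-SVP (with p functions on hydrogen) in a conductor-like polarizable continuum model of acetonitrile. The blind forecast of 20.0 kcal/mol for the barrier in electronic energy above the complex of the two partners at B3LYP-D3(BJ)/ma-def2-SVP (with p functions on hydrogen) in a conductor-like polarizable continuum model of acetonitrile was 14.6 kcal/mol too high.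

Do the two bonds change together or one after the other? The blind forecast that C3-Br1 would change before N2-C3 along the path has the numbers leaning in its favour: the bond orders put C3-Br1 ahead, though not by enough on every measure for a firm call. For the overall shape of the path, the forecast that the path would run in one stage holds: along the path the bonds change in one stage.

We return to N2-C3 and C3-Br1 once more: at 74% of the stretch of the path in which the bonds change the electronic energy at B3LYP-D3(BJ)/ma-def2-SVP (with p functions on hydrogen) in a conductor-like polarizable continuum model of acetonitrile is 4.3 kcal/mol below the complex of the two partners, with N2-C3 at 1.93 Å (bond order 0.63), C3-Br1 at 2.78 Å (0.14). The point at 74% of that stretch is not the path's end: its energy stands 24.0 kcal/mol above the minimum at the product end of the path. Our last entry is a reaction energy of -28.3 kcal/mol in electronic energy between the minima at the two ends of the path at B3LYP-D3(BJ)/ma-def2-SVP (with p functions on hydrogen) in a conductor-like polarizable continuum model of acetonitrile.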